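A blind forecast of this step has the structures and the bonds that change to work from, and no number from the calculation. The reaction as drawn is `c12ccc[n:6]c2c(c(C(=O)NC2CC2)n1C)-c1cc(c(C)cc1)Cl.Fc1ccc([CH2:4][Br:8])cc1>>c1(-c2c(n(C)c3ccc[n+:6](c23)[CH2:4]c2ccc(F)cc2)C(=O)NC2CC2)ccc(C)c(Cl)c1.[Br-:8]`. The step is a substitution of halide by the ring nitrogen of a pyridine-type ring. In the substrate, a six-membered ring holding N6 is fused to a five-membered ring. That five-membered ring has a nitrogen bearing a methyl group, a carbon bearing the cyclopropyl amide and a carbon bearing the chloro-methyl aryl group. In the fluorobenzyl bromide, C4 is a methylene carbon between Br8 and a ring with fluorine in the para position. N6-C4 forms and C4-Br8 breaks, so the product has a formal positive charge on N6 beside a bromide anion.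

The forecaster reasoned that turning two neutral molecules into an ion pair would be costly in charge separation. The forecaster expected the benzylic position and a good leaving group to lower the barrier. It reasoned that the fused pyrrole ring would make N6 fairly nucleophilic, and it argued that the large conjugated substrate would spread the positive charge. Against this, the neighbouring aryl group should obstruct the approaching benzyl group. The forecaster argued that joining two species would add an entropic penalty to the electronic barrier. From these terms it inferred a free energy barrier. For the transition state, the forecaster expected costly charge separation to force a strong stretch of C4-Br8. It expected N6-C4 to remain distinctly longer than a finished bond, with some looseness from the benzylic centre.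

Both energies and geometries were obtained with OrbMol v2, a neural network potential. Gas-phase free energy (Grimme's treatment of low modes, at 298 K and 1 atm) is meant, counted from the separated molecules, unless noted. The calculation arrives at a barrier of 34.0 kcal/mol, and the blind forecast of 27.0 kcal/mol for the barrier came out 7.0 kcal/mol too low. The path started from one starting conformer.

GFN2-xTB gave the Wiberg bond orders and the charges. The substrate has given up charge at the saddle point, and the fluorobenzyl bromide has taken up charge at the transition state. For the two changing bonds, the computed values are an N6-C4 bond order of 0.36 at the transition state and a C4-Br8 bond order of 0.43.

On the nitrogen side, the computed structures give N6-C4 at 1.49 Å at the product end of the path. Next comes N6-C4 at 1.98 Å at the saddle point, and the guess of 2.05 Å for N6-C4 came out 0.07 Å too long. The bromine side has C4-Br8 measuring 1.97 Å at the path's reactant end. The optimised geometry then has C4-Br8 at 2.61 Å at the saddle point, and the forecast of 2.50 Å for C4-Br8 ended up 0.11 Å too short. The potential imitates ωB97M-V/def2-TZVPD.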